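What sits on the reacting atoms of `c1ccc([C:5]([CH:6]=[C:3]=[O:2])=[O:9])cc1.CCO[C:7]#[CH:8]>>CCO[c:7]1[o:9][c:5](-c2ccccc2)[cH:6][c:3](=[O:2])[cH:8]1`? Read from the left, the opening molecule is an alpha-oxoketene. C5 carries a phenyl ring and is doubly bonded to O9. C5 is also joined to C6, and C6 bears one hydrogen. C6 is doubly bonded to C3, and C3 is doubly bonded to O2, so C3 carries neither a hydrogen nor a further group. A chain of four atoms runs from O9 through C5 and C6 to C3, with oxygen at one end and the ketene carbon at the other.

What does the alkyne bring? C7 and C8 are joined by a triple bond. C7 carries an ethoxy group, bound through its oxygen, and C8 bears one hydrogen. Both ends of that triple bond take part.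

As drawn, from left to right, this step is a [4+2] cycloaddition of an alpha-oxoketene with an alkyne to a 4H-pyran-4-one.

Which atoms meet? O9, the carbonyl oxygen, meets C7, the carbon with the ethoxy group, and O9-C7 is a new bond. C3, the ketene carbon, meets C8, the carbon with the hydrogen, and C3-C8 is a new bond. Two bonds form, and both link the two molecules.

What becomes of the bonds already there? O9-C5 drops to a single bond. C6-C3 drops to a single bond. C7-C8 drops from a triple to a double bond. C5-C6 rises to a double bond. No bond breaks in the drawing, and no hydrogen moves: C6 and C8 each keep theirs.

What does the product look like as drawn? Its new ring holds six atoms: O9, C5, C6, C3, C8 and C7, in that sequence around the ring. O9 stands between C5 and C7, so the ring oxygen has the phenyl-bearing carbon on one side and the ethoxy-bearing carbon on the other. C3 stands between C6 and C8, opposite O9, and O2 is drawn as a carbonyl oxygen on C3. The phenyl ring remains on C5, and the ethoxy group remains on C7.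

A bond's progress is the share made of its change in Wiberg bond order from end to end of the path; the energies, electronic, in the gas phase, at B3LYP-D3(BJ)/def2-SVP, count from the complex of the two partners. The step has a barrier of 9.3 kcal/mol and a reaction energy of -66.9 kcal/mol. At the saddle point O9-C7 measures 2.70 Å (bond order 0.02) and C3-C8 measures 2.14 Å (bond order 0.28).

On the mean the two forming bonds have come 13% of their way at the saddle point; the 102 steps of its class computed alike show a median of 24%, eight of ten between 15% and 27%: this step lies under the lower end of that span. Halved at the median of their reaction energies, -58.8 kcal/mol, these steps show a median of 21% at the saddle points of the more downhill half and of 26% in the other half: in this class the bonds have come less far at the saddle points of the more downhill steps; this step is of the more downhill half. Beside two other classes computed alike, from the most downhill on, each with its median reaction energy and the median of how far the bonds have come at its saddle points: this step's own class, 102 steps: -58.8 kcal/mol, 24%; 674 steps of the kind a 1,3-dipolar cycloaddition of a diazo compound to an alkene: -23.3 kcal/mol, 34%; 52 steps of the kind a 1,3-borotropic shift of an allylboron compound: +5.4 kcal/mol, 54%.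

Over the steps of this step's class the bond in O9-C7's place is the further along at the saddle point in 0 of every 100, the one in C3-C8's place in 81; in 19 the two are level or no call can be made; in this step C3-C8 is the further along. On a next step of this step's class allow for 9 points to either side of the class's median: eight of ten or more of its steps lie within that; less far the more downhill that next step is. At the more reliable ωB97M-V/def2-TZVP the median reaction energy for the 1,3-dipolar cycloaddition of a diazo compound to an alkene would be about -31 kcal/mol in place of -23.3 kcal/mol.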